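What does the step `F[B-:8](F)([CH2:7][CH:9]=[CH2:1])[N+:2](Cc1ccoc1)=[CH2:6]>>F[B:8](F)[N:2](Cc1ccoc1)[CH2:6][CH2:1][CH:9]=[CH2:7]` do to its bonds, and how high is the climb?

C1-C6 has to form, and C7-B8 has to break. As drawn, from left to right, this step is a transfer of the allyl group from boron to the imine carbon within the adduct of an allylborane with an imine, over a ring of six, giving an aminoborane.

Now look at what sits on those atoms. B8 bears two fluorine atoms, C7 and N2, and it has a formal minus charge. N2 has a formal plus charge, a furylmethyl group and a double bond to C6, which is a methylene end. From C7 the allyl chain runs through C9 to C1, and the double bond of that chain lies between C9 and C1. On the right of the arrow the double bond lies between C9 and C7, so C9-C7 rises to a double bond and C1-C9 drops to a single bond. N2-C6 drops to a single bond as well, and both formal charges are gone.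

That leaves several things open. How long are the two reacting bonds at the saddle point? How far has each one come there? And how high is the barrier?

The reacting atoms form a ring of six at the saddle point, and its shape is a chair. The optimised structure has 2.11 Å for C1-C6 and 1.79 Å for C7-B8 at the transition state. For scale, the ends of the path have C7-B8 at 1.64 Å at the reactant end of the path and C1-C6 at 1.54 Å at the product end of the path.

By bond order is meant the Wiberg bond order in the IAO basis, by charge the IAO charge, at B3LYP-D3(BJ)/def2-SVP. On that measure, C1-C6 has made 41% of its change in bond order at the transition state, and C7-B8 has made 28% of its change in bond order. The two forming and breaking bonds have made 35% of their change in bond order on average, and the saddle point is early.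

What about the bonds around the nitrogen? The saddle point has an N2-C6 bond order of 1.43 at the transition state and a B8-N2 bond order of 0.85. Along the allyl chain it has a C9-C7 bond order of 1.29 and a C1-C9 bond order of 1.48.

Does anything collect between the two ends of the path? Along the path the bonds change in one stage, and the saddle point has a single imaginary frequency of 342i cm-1. What motion carries the atoms across? C1-C6 makes up 80% of the stretching of the two forming and breaking bonds in the imaginary mode, and C7-B8 makes up 20% of the stretching of the two forming and breaking bonds in the imaginary mode.

What do the charges do at the two ends of the new bond? The calculation places -0.33 e on C1 at the reactant end of the path and -0.31 e on C1 at the transition state. The other end has -0.05 e on C6 at the reactant end of the path and -0.09 e on C6 at the transition state.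

That leaves the height. Unless something else is named, an energy here is an electronic energy at ωB97M-V/def2-TZVP on geometries from B3LYP-D3(BJ)/def2-SVP in the gas phase and a barrier is counted from the minimum at the reactant end of the path. The climb to this saddle point comes out as a barrier of 8.9 kcal/mol at ωB97M-V/def2-TZVP//B3LYP-D3(BJ)/def2-SVP in the gas phase, in electronic energy, above the minimum at the reactant end of the path.

And where does the step end? The path closes with a -25.5 kcal/mol reaction energy at ωB97M-V/def2-TZVP//B3LYP-D3(BJ)/def2-SVP in the gas phase, in electronic energy, between the minima at the two ends of the path.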